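`C[C:1]1=[C:8](c2ccc(Br)cc2)[CH2:5][C:2](=[O:4])[CH2:9]1`

What becomes of this ring ketone and its labelled atoms when it reacts?

Start with the groups around the reacting atoms as they are drawn: C1 carries a methyl group, C8 carries a para-bromophenyl group, C2 carries the carbonyl oxygen O4, and C5 and C9 are methylene groups on either side of C2. The whole reaction, with its labelled atoms, is `C[C:1]1=[C:8](c2ccc(Br)cc2)[CH2:5][C:2](=[O:4])[CH2:9]1>>C[C:1]([C:8](c1ccc(Br)cc1)=[CH2:5])=[CH2:9].[C-:2]#[O+:4]`. As drawn, from left to right, this step is a cheletropic loss of carbon monoxide from a cyclic ketone to a diene.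

The reactant `C[C:1]1=[C:8](c2ccc(Br)cc2)[CH2:5][C:2](=[O:4])[CH2:9]1` is a five-membered carbon ring with a ketone and one ring double bond. Walking round from the carbonyl carbon, you pass C2, C5, C8, C1, C9 and come back to C2. Each carbon of the double bond C8-C1 is tied to one methylene group: C8 to C5, C1 to C9. The bromine stands para to C8 on the benzene ring, and that ring carries no other group. The two sides of the ketone differ by their substituents: aryl on the C5 side, methyl on the C9 side.

Two bonds break, C5-C2 and C9-C2, and these are the two ring bonds at the carbonyl carbon. That carbon leaves with its oxygen as carbon monoxide `[C-:2]#[O+:4]`, and C2-O4 goes from the double bond of the ketone to the triple bond drawn in that molecule, with a formal negative charge on C2 and a formal positive charge on O4. The other product is the open-chain diene `[CH2:9]=[C:1](C)[C:8](=[CH2:5])c1ccc(Br)cc1`: C5-C8 rises to a double bond, C1-C9 rises to a double bond, and C8-C1 drops to a single bond. C5 and C9 are now terminal methylene ends, and the methyl and para-bromophenyl groups stay on C1 and C8.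

On geometries from B3LYP-D3(BJ)/def2-SVP throughout: electronic energies in the gas phase, with barriers from the reactant at its lowest located minimum. From B3LYP/def2-SVP to B3LYP-D3(BJ)/def2-SVP this step's barrier goes from 57.8 kcal/mol to 56.1 kcal/mol: by -1.7 kcal/mol. Over 378 steps of the class, computed alike, that change has a median of -1.1 kcal/mol; its middle eight tenths run from -1.8 kcal/mol to -0.6 kcal/mol: this step lies inside that span. The barrier at B3LYP/def2-SVP with the class's median added came within 0.7 kcal/mol of the barrier at B3LYP-D3(BJ)/def2-SVP in eight of ten or more of these steps: allow for as much on a next step of the class. Tried on this step: 56.7 kcal/mol expected, 56.1 kcal/mol found at B3LYP-D3(BJ)/def2-SVP: off by 0.6 kcal/mol, inside the allowance.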